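Question: for the fragmentation `CO[C:6](=O)[CH2:8][CH2:3][C:4](=O)O>>[CH2:3]=[CH2:8].CO[C:6](=O)[C:4](=O)O`, what does a forecast from the structures alone say about the saddle point and the barrier, and what does the calculation give?

The forecaster thought at once of a four-centred exchange among carbon atoms. In the drawn structures the reactant `CO[C:6](=O)[CH2:8][CH2:3][C:4](=O)O` carries an ester group on C6 and a carboxylic acid group on C4, joined through the two methylene carbons C8 and C3. The products are `[CH2:3]=[CH2:8]` and `CO[C:6](=O)[C:4](=O)O`. So C8-C6 breaks, C3-C4 breaks, C6-C4 forms, and C8-C3 rises to a double bond. The four reacting atoms make up a ring of four at the transition state.

The forecaster reasoned that such a ring should allow only poor overlap between the departing and the arriving partners. It reasoned further that the two carbonyl groups could give no help, and that they would draw electron density from the very carbons that have to bond. The barrier was therefore expected to be very high. On geometry, the forecaster expected the breaking bond C8-C6 to be stretched a good deal at the saddle point. It expected the forming bond C6-C4 to have contracted to a somewhat shorter distance, because the forecaster thought the product bond weak and long to begin with. The forecaster judged bond breaking and bond making to be about equally advanced, so its guess for the transition state was central.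

Now the geometry from the calculation. The saddle point shows C6-C4 at 1.89 Å and C8-C6 at 1.73 Å and C3-C4 at 2.28 Å at the transition state. For what follows, by bond order is meant the Wiberg bond order in the IAO basis, by charge the IAO charge, at B3LYP-D3(BJ)/def2-SVP on the data set's geometries. On how far each of the three bonds has changed: C6-C4 has made 57% of its change in bond order at the transition state, C8-C6 has made 36% of its change in bond order, and C3-C4 has made 81% of its change in bond order. On the average, the three forming and breaking bonds have made 58% of their change in bond order on average. The bond between the two methylene carbons shows a C8-C3 bond order of 1.27.

The next question is how high the saddle point stands. A word on convention: unless something else is named, an energy here is an electronic energy at B3LYP-D3/TZVP in the gas phase, and a barrier is counted from the reactant as the data set optimised it on its own. Bond orders and charges are ours, at B3LYP-D3(BJ)/def2-SVP on the geometries of the RGD1 data set; the energies are that set's own, at B3LYP-D3/TZVP; the set assigned the saddle point to this reaction with a trained classifier, and it reports no path followed from it at a DFT level. The calculation gives a barrier of 113.2 kcal/mol in electronic energy at B3LYP-D3/TZVP in the gas phase (above the reactant as the data set optimised it on its own). For the two sides it gives a reaction energy in electronic energy at B3LYP-D3/TZVP in the gas phase (between the molecules of the two sides, each as the data set optimised it on its own) that comes to 36.9 kcal/mol. For the back reaction it gives a 76.3 kcal/mol reverse barrier in electronic energy at B3LYP-D3/TZVP in the gas phase (above the separate products, each as the data set optimised it on its own).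

The verdicts, item by item. On the forming bond: the blind forecast of 2.05 Å for C6-C4 at the transition state came out 0.16 Å too long. On the breaking bond next to the ester group: the forecast of 2.15 Å for C8-C6 came out 0.42 Å too long. On the position of the saddle point: the blind forecast that the transition state would be central holds: the transition state is central. On the height: the blind forecast of 78.0 kcal/mol for the barrier in electronic energy at B3LYP-D3/TZVP in the gas phase (above the reactant as the data set optimised it on its own) came out 35.2 kcal/mol too low.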